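The question: how high is the barrier of `CC[C:6](C)=[C:4]=O.CCC(C)=[C:9]=[O:5]>>CC/C(C)=[C:9]1/[C@:6](C)(CC)[C:4](=O)[O:5]1`, how long are the new bonds at its transition state, and where on the path does that transition state stand?

A forecaster could see the structures, the bonds that change, the level and the medium, and could see no number of the calculation. The step drawn here, read from left to right, is a [2+2] cycloaddition of two ketenes to a 4-alkylidene beta-lactone (the diketene type). Partner A is `CCC(C)=C=O`, which bears C4 and C6, and partner B is `CCC(C)=C=O`, which bears O5 and C9.

The drawing gives the connections. In partner A, C6 carries a methyl and an ethyl group and is doubly bonded to C4, which also holds its oxygen. In partner B, C9 is doubly bonded to O5 and to the carbon that carries the same two alkyl groups. C6-C9 and C4-O5 are the two new bonds, C6-C4 drops to a single bond, and C9-O5 drops to a single bond. The product `CC/C(C)=[C:9]1\[O:5][C:4](=O)[C@@:6]1(C)CC` has a four-membered ring. C9 keeps its double bond to the alkyl-bearing carbon outside that ring, and C4 keeps its carbonyl oxygen.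

The forecaster reasoned that the central carbon of a ketene would be the electrophilic site and the terminal substituted carbon the nucleophilic one. It expected C6, helped by its two alkyl groups, to attack C9, and it expected C6-C9 to be the leading bond at the transition state. The forecaster thought the oxygen a weak nucleophile, and it expected C4-O5 to trail with a long distance. The forecaster assumed that the two disubstituted ketenes would have to approach in a crossed geometry that brought their alkyl groups near each other. It reasoned that this approach would cost energy, and that joining two molecules would add an entropy penalty. The forecaster expected a barrier above that of unsubstituted ketenes on these counts. The forecaster concluded that an advanced carbon-carbon bond averaged with a scarcely started carbon-oxygen bond would make the transition state central.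

Now to the calculation, starting with the separate molecules. As drawn, the two partners are one and the same molecule and differ only in the atoms that react. For partner A the calculation places the HOMO of partner A at -5.9 eV at B3LYP-D3(BJ)/def2-SVP and the LUMO of partner A at -0.8 eV at B3LYP-D3(BJ)/def2-SVP. Partner B has the HOMO of partner B at -5.9 eV at B3LYP-D3(BJ)/def2-SVP and the LUMO of partner B at -0.8 eV at B3LYP-D3(BJ)/def2-SVP. The gap from the HOMO of partner A to the LUMO of partner B at B3LYP-D3(BJ)/def2-SVP, 5.1 eV, and the gap from the HOMO of partner B to the LUMO of partner A at B3LYP-D3(BJ)/def2-SVP, 5.1 eV, are about the same.

The next matter is the path between the two sides. The path has a single stage. Its transition state has a single imaginary frequency of 272i cm-1. Barriers are counted from the separated molecules; unless something else is named they are given in free energy (low modes after Grimme, 1 atm), in the gas phase, at PBE0-D3(BJ)/def2-SVP//B3LYP-D3(BJ)/def2-SVP. The climb to that transition state comes out as a barrier in free energy (low modes after Grimme, 1 atm) above the separated molecules at PBE0-D3(BJ)/def2-SVP//B3LYP-D3(BJ)/def2-SVP in the gas phase that comes to 33.3 kcal/mol. The blind forecast of 30.0 kcal/mol for the barrier in free energy (low modes after Grimme, 1 atm) above the separated molecules at PBE0-D3(BJ)/def2-SVP//B3LYP-D3(BJ)/def2-SVP in the gas phase came out 3.3 kcal/mol too low. For the step from end to end, the calculation arrives at a reaction energy in free energy (low modes after Grimme, 1 atm) between the separate, relaxed molecules of the two sides at PBE0-D3(BJ)/def2-SVP//B3LYP-D3(BJ)/def2-SVP in the gas phase that comes to -26.0 kcal/mol.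

Geometry comes next, with the carbon-carbon bond taken up now and the carbon-oxygen bond then. The optimised structure has C6-C9 measuring 1.76 Å at the transition state. The forecast of 2.05 Å for C6-C9 came out 0.29 Å too long. Set beside that stands C6-C9 measuring 1.52 Å at the product end of the path. The second new bond appears with C4-O5 measuring 2.48 Å at the transition state. The forecast of 2.45 Å for C4-O5 came out 0.03 Å too short, which counts as a hit. Its counterpart in the ring is C4-O5 measuring 1.38 Å at the product end of the path.

Electrons are the next thing to follow. By bond order is meant the Wiberg bond order in the IAO basis, by charge the IAO charge, at B3LYP-D3(BJ)/def2-SVP. On partner B the calculation pairs O5 with a charge of -0.30 e at the reactant end of the path with O5 with a charge of -0.55 e at the transition state. Its central carbon pairs C9 with a charge of 0.40 e at the reactant end of the path with C9 with a charge of 0.26 e at the transition state. On partner A there is C6 with a charge of -0.18 e at the reactant end of the path beside C6 with a charge of -0.06 e at the transition state. Its central carbon shows C4 with a charge of 0.40 e at the reactant end of the path beside C4 with a charge of 0.52 e at the transition state.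

What remains is the place of the transition state on the path. The new bonds stand at a C6-C9 bond order of 0.61 and a C4-O5 bond order of 0.11. The two drawn double bonds that react stand at a C6-C4 bond order of 1.22 and a C9-O5 bond order of 1.48. C6-C9 has made 63% of its change in bond order. C4-O5 has made 11% of its change in bond order. Along the path C4-O5 lags behind C6-C9. Of the stretching of the two forming bonds in the imaginary mode, C6-C9 makes up 62%. On average the two forming bonds stand at 37% of their change in bond order at the transition state. The blind forecast that the transition state would be central does not hold: this is an early transition state.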